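Bonds to break and bonds to make, read off `C[C@:6]1(C2CC2)[CH:7]=[CH:9][CH2:5][S:2]1(=O)=O>>C/[C:6](C1CC1)=[CH:7]/[CH:9]=[CH2:5].O=[S:2]=O`: C6-S2 and C5-S2 break, and no new bond joins two atoms that were apart. The step drawn here, read from left to right, is a cheletropic loss of sulfur dioxide from a 3-sulfolene to a diene.

The reactant `C[C@:6]1(C2CC2)[CH:7]=[CH:9][CH2:5][S:2]1(=O)=O` is a five-membered ring of S2, C6, C7, C9 and C5. S2 is the ring's sulfur: it carries two oxygens, each by a double bond, beside its two ring carbons, C6 and C5. C6 holds a methyl group and a cyclopropyl group, the latter joined through one carbon of its three-membered ring. With S2 and C7 that gives C6 four different neighbours, so it is a stereocentre as drawn. C5, on the other side of the sulfur, is a plain methylene. C7 and C9 each bear one hydrogen and share the ring's one carbon-carbon double bond, with C7 bonded to C6 and C9 bonded to C5.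

The sulfur leaves with both its oxygens as sulfur dioxide, `O=S=O`. The other fragment is the open chain `[CH2:5]=[CH:9]/[CH:7]=[C:6](/C)C1CC1`. C6-C7 rises to a double bond, C9-C5 rises to a double bond, and C7-C9 drops to a single bond. C6 now bears the methyl group, the cyclopropyl group and its double bond to C7, and it is a stereocentre no longer. C5 is a methylene end of the diene. The methyl group and the cyclopropyl ring stay intact as drawn.

Both barriers are electronic energies in the gas phase, counted from the reactant at its lowest located minimum, on geometries from B3LYP-D3(BJ)/def2-SVP. At B3LYP-D3(BJ)/def2-SVP this step's barrier is 20.5 kcal/mol, at ωB97M-V/def2-TZVP 34.1 kcal/mol: a move by +13.6 kcal/mol. The 477 steps of its class computed alike show +14.2 kcal/mol in the median for that change, eight of ten between +13.2 kcal/mol and +15.4 kcal/mol: this step lies inside that span. For a next step of this class computed alike: add the class's median to the barrier at B3LYP-D3(BJ)/def2-SVP and allow for 1.2 kcal/mol: so near the sum came to the barrier at ωB97M-V/def2-TZVP in eight of ten or more of these steps. Held against this step: the sum, 34.7 kcal/mol, lies 0.6 kcal/mol from the barrier at ωB97M-V/def2-TZVP, 34.1 kcal/mol: inside the allowance.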